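Which bonds have to be made and broken in `CO/[C:3](=[N:2]\C)[N-:1][N+:5]#[C:7]c1cccc(C#N)c1>>CO[c:3]1[n:2](C)[c:7](-c2cccc(C#N)c2)[n:5][n:1]1`?

As drawn, from left to right, this step is a ring closure of an N-imidoyl nitrile imine to a 4H-1,2,4-triazole.

The drawing has one new bond, C7-N2, and none that breaks.

What does the reactant look like? It is an open chain with two formal charges. N1 bears the negative charge and N5 the positive one, these two atoms are bonded to each other, and N5 is triply bonded to C7. C3 is singly bonded to N1 and doubly bonded to N2.

What sits at the reacting atoms? C3 bears a methoxy group, N2 a methyl group and C7 an aryl ring, and that ring carries a cyano group meta to C7.

Which other bonds differ between the two drawings? C3-N2 drops to a single bond. N1-C3 rises to a double bond. C7-N5 is triple in the reactant and double in the product.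

What is the product? It is a neutral molecule with a five-membered ring of three nitrogens and two carbons. N2 is the ring atom between C3 and C7, and it has three single bonds.

The zero of every barrier is the reactant at its lowest located minimum; the barriers told here are electronic energies, all at B3LYP-D3(BJ)/def2-SVP; the structures are the gas-phase ones throughout, and a solvent model is laid on them in single-point calculations.

This step's barrier stands at 5.5 kcal/mol in the gas phase and at 6.7 kcal/mol in a conductor-like polarizable continuum model of acetonitrile; that makes a shift of +1.2 kcal/mol.

Across the 65 steps counted in this class, the median of the shifts is +0.9 kcal/mol, and +0.1 kcal/mol to +1.4 kcal/mol is the span of eight in ten; this step, itself counted, lies within that span.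

For a further step that belongs to this class, the barrier in the gas phase plus 0.9 kcal/mol serves as the estimate of the one in the conductor-like model of acetonitrile, plus or minus 0.8 kcal/mol, the span's greatest distance from the median; the margin is as wide as the shift scatters in the class and says nothing of a model's accuracy; the margin of this class is larger than half of its median shift (0.8 kcal/mol against 0.9 kcal/mol): in eight of ten counted steps the barrier shifts the same way, by +0.1 kcal/mol at one end and +1.4 kcal/mol at the other, so the class gives the direction and not the size.

With this step's own numbers the rule reads 5.5 kcal/mol plus 0.9 kcal/mol, or 6.4 kcal/mol; computed in the conductor-like model of acetonitrile, the barrier is 6.7 kcal/mol; the two lie 0.3 kcal/mol apart, inside the margin; had nothing been added, 1.2 kcal/mol would lie between the two.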